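`CC(C)(C)Oc1cc[n:4][c:9]([N:2]=[N+:7]=[N-:3])c1`

Notes to self: read the drawing carefully. N4 is the ring nitrogen of a pyridine and carries no substituent of its own. Its neighbour C9 carries the azide chain, so the two atoms that end up bonded to each other are linked through C9 and the chain. The chain runs from C9 to N2, from N2 to the central N7, and from N7 to the terminal N3. Formal charges as drawn: plus on N7, minus on N3. On its other side, N4 is bonded to a ring carbon bearing a hydrogen, and C9 is also bonded to a ring carbon bearing a hydrogen. The remaining substituent is a tert-butoxy group, joined through its oxygen to a ring carbon. That carbon has one ring carbon between it and C9 and two between it and N4.

Starting structure, with labels: `CC(C)(C)Oc1cc[n:4][c:9]([N:2]=[N+:7]=[N-:3])c1`.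

The event is a single new connection: N4-N3 forms, the terminal nitrogen of the azide bonding to the ring nitrogen. The drawing shows no bond breaking, and no atom arrives or leaves, so reactant and product are isomers. C9-N2 and N7-N3 stay in place as connections and become edges of the new ring, which runs through N4, C9, N2, N7 and N3.

Product, with the same labels: `CC(C)(C)Oc1cc[n:4]2[c:9](c1)[n:2][n:7][n:3]2`.

It is a fused bicycle: a five-membered ring of four nitrogens and one carbon, sharing one edge with the six-membered pyridine ring. The shared edge is the bond between N4 and C9. The product as drawn carries no formal charges. The tert-butoxy group stays on its original carbon, now in the six-membered ring of the fused system and outside the new ring.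

As drawn, this reaction is an azide-tetrazole ring closure; a card of that class is counted over 57 such reactions that we have computed ourselves, each with a path that joins its two ends; all of them start from a 2-azidopyridine with a group at position 4. Energies are electronic energies at ωB97M-V/def2-TZVP//B3LYP-D3(BJ)/def2-SVP in the gas phase; a barrier counts from the minimum at the reactant end of the path. From 19.7 kcal/mol to 20.4 kcal/mol run the middle eight tenths of the card's barriers; the median of all is 20.1 kcal/mol. Tried on its own members, each left out in turn, the median of the others misses the calculated barrier by 0.2 kcal/mol on the mean; 100% of these estimates lie within two kcal/mol. The card's estimate for this reaction, made without it, comes to 20.1 kcal/mol. The barrier from the calculation itself is 19.5 kcal/mol. Among the card's barriers this one lies under the lower end of the span that holds eight of ten. The estimate came out 0.6 kcal/mol too high, a miss larger than the card's mean error of 0.2 kcal/mol. At the saddle point, for N4-N3 the card's middle eight tenths run from 1.97 Å to 1.99 Å, the card's estimate is 1.98 Å, the calculated length 1.99 Å. By how far its bonds have changed, this is an early transition state.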